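The bonds at stake stand in the reaction as drawn, `C[C:2]([CH3:8])=[CH:5][C-:10](C)[N+:1]#[C:6]c1ccccc1F>>C[C:2](=[CH2:8])/[CH:5]=[C:10](C)\[N:1]=[CH:6]\c1ccccc1F`: H8-C8 breaks and H8-C6 forms. As drawn, from left to right, this step is a [1,6] shift of hydrogen from a methyl group, cis to the dipole on the far carbon of the vinyl group, to the nitrile carbon of a C-vinyl nitrile ylide, giving a 2-azatriene. The hydrogen H8 leaves C8, a methyl carbon on C2, and arrives at C6, the nitrile carbon, which carries the fluorinated benzene ring and is bonded to N1. Along the chain, C8-C2 rises to a double bond, C2-C5 drops to a single bond, C5-C10 rises to a double bond and N1-C6 drops from a triple to a double bond. The formal charges on N1 and C10 are gone in the product, which is neutral.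

The saddle point and the minima on both sides were optimised at B3LYP-D3(BJ)/def2-SVP, and each other level is a single point on those geometries. How high does the barrier of this step stand at the level of the geometry? What does each other level give for the same saddle point? What does the reaction energy come to at each level? And how far does each barrier lie from the first?

Unless something else is named, barriers are counted from the reactant at its lowest located minimum and given in electronic energy, in the gas phase, at B3LYP-D3(BJ)/def2-SVP. The step from the reactant over the saddle point has a barrier of 11.0 kcal/mol above the reactant at its lowest located minimum, in electronic energy at B3LYP-D3(BJ)/def2-SVP in the gas phase. Changing the basis set alone gives a barrier of 12.0 kcal/mol above the reactant at its lowest located minimum, in electronic energy at B3LYP-D3(BJ)/def2-TZVP//B3LYP-D3(BJ)/def2-SVP in the gas phase. On that basis set, a second functional brings a barrier of 15.1 kcal/mol above the reactant at its lowest located minimum, in electronic energy at M06-2X/def2-TZVP//B3LYP-D3(BJ)/def2-SVP in the gas phase. A third functional on the same basis set comes out with a barrier of 9.8 kcal/mol above the reactant at its lowest located minimum, in electronic energy at PBE0-D3(BJ)/def2-TZVP//B3LYP-D3(BJ)/def2-SVP in the gas phase. A fourth, again on that basis set, arrives at a barrier of 14.5 kcal/mol above the reactant at its lowest located minimum, in electronic energy at ωB97M-V/def2-TZVP//B3LYP-D3(BJ)/def2-SVP in the gas phase. The last level brings in a different basis set as well as a different functional and stands at a barrier of 13.2 kcal/mol above the reactant at its lowest located minimum, in electronic energy at ωB97X-D/6-311+G(d,p)//B3LYP-D3(BJ)/def2-SVP in the gas phase.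

The same levels also give an energy for the whole step, from the reactant to the product. At the geometry's own level the calculation finds a reaction energy that comes to -24.8 kcal/mol between the reactant and the product, each at its lowest located minimum, in electronic energy at B3LYP-D3(BJ)/def2-SVP in the gas phase. With the basis set alone changed, the step has a reaction energy that comes to -25.7 kcal/mol between the reactant and the product, each at its lowest located minimum, in electronic energy at B3LYP-D3(BJ)/def2-TZVP//B3LYP-D3(BJ)/def2-SVP in the gas phase. The second functional on that basis set leads to a reaction energy that comes to -27.3 kcal/mol between the reactant and the product, each at its lowest located minimum, in electronic energy at M06-2X/def2-TZVP//B3LYP-D3(BJ)/def2-SVP in the gas phase. The third has a reaction energy that comes to -26.0 kcal/mol between the reactant and the product, each at its lowest located minimum, in electronic energy at PBE0-D3(BJ)/def2-TZVP//B3LYP-D3(BJ)/def2-SVP in the gas phase, and the fourth has a reaction energy that comes to -27.0 kcal/mol between the reactant and the product, each at its lowest located minimum, in electronic energy at ωB97M-V/def2-TZVP//B3LYP-D3(BJ)/def2-SVP in the gas phase. The last level, with its own basis set, has a reaction energy that comes to -26.0 kcal/mol between the reactant and the product, each at its lowest located minimum, in electronic energy at ωB97X-D/6-311+G(d,p)//B3LYP-D3(BJ)/def2-SVP in the gas phase.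

Each barrier can now be set against the value at the level of the geometry, with the levels in the same order. Going from B3LYP-D3(BJ)/def2-SVP to B3LYP-D3(BJ)/def2-TZVP//B3LYP-D3(BJ)/def2-SVP, in electronic energy in the gas phase, moves the barrier, counted from the reactant at its lowest located minimum, by 1.0 kcal/mol: the two values count as about the same. For the second functional, going from B3LYP-D3(BJ)/def2-SVP to M06-2X/def2-TZVP//B3LYP-D3(BJ)/def2-SVP, in electronic energy in the gas phase, raises the barrier, counted from the reactant at its lowest located minimum, by 4.1 kcal/mol. In the case of the third, going from B3LYP-D3(BJ)/def2-SVP to PBE0-D3(BJ)/def2-TZVP//B3LYP-D3(BJ)/def2-SVP, in electronic energy in the gas phase, lowers the barrier, counted from the reactant at its lowest located minimum, by 1.2 kcal/mol. For the fourth, going from B3LYP-D3(BJ)/def2-SVP to ωB97M-V/def2-TZVP//B3LYP-D3(BJ)/def2-SVP, in electronic energy in the gas phase, raises the barrier, counted from the reactant at its lowest located minimum, by 3.5 kcal/mol. Finally, for the level with its own basis set, going from B3LYP-D3(BJ)/def2-SVP to ωB97X-D/6-311+G(d,p)//B3LYP-D3(BJ)/def2-SVP, in electronic energy in the gas phase, raises the barrier, counted from the reactant at its lowest located minimum, by 2.2 kcal/mol.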